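The ethyl member is drawn as `Cl[C:8]1=[CH:2]C[CH:9]=[CH:6]1.CC/[CH:5]=[N:7]/C>>CC[C@@H:5]1[C@H:2]2C[C@H:9]([CH:6]=[C:8]2Cl)[N:7]1C`, and the 3-furyl member as `Cl[C:8]1=[CH:2]C[CH:9]=[CH:6]1.C/[N:7]=[CH:5]/c1ccoc1>>C[N:7]1[C@@H:9]2C[C@@H:2]([C:8](Cl)=[CH:6]2)[C@H:5]1c1ccoc1`. The pair shown is made of two reactions of a single class: each time, from left to right as drawn, a hetero-Diels-Alder reaction of a diene with a heterodienophile.

The single change between the two structures is the group on C5: ethyl in the ethyl member, 3-furyl in the 3-furyl member. The left-hand side of each reaction holds two molecules. One is the diene, a five-membered carbon ring with the double bonds C2-C8 and C6-C9, chlorine on C8, and a methylene carbon linking C2 to C9. The other is the heterodienophile, with a double bond C5-N7 and a methyl group on N7. The right-hand side holds one bridged bicyclic molecule: a six-membered ring of C2, C8, C6, C9, N7 and C5, bridged by that methylene carbon. In both members, the right-hand side has the new bonds C2-C5 and C9-N7, which the left-hand side lacks. C2-C8, C6-C9 and C5-N7 each drop to a single bond, and C8-C6 rises to a double bond. The changed group stands directly on C5, an atom whose bonds change, on each side: on the left, C5 carries it beside the double bond to N7; on the right, C5 is a ring atom bonded to C2, N7 and the group.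

Only the level changes; the reaction energies stay electronic and in the gas phase; structures are not part of the comparison: reactants and products are those optimised at B3LYP-D3(BJ)/def2-SVP for both levels; both reaction energies are defined alike: the difference between the separate, relaxed molecules of the two sides, with the left-hand side subtracted; lower means more negative or less positive, and a lower member is named only where the two differ by more than 1.0 kcal/mol. At B3LYP-D3(BJ)/def2-SVP, -15.7 kcal/mol is computed as the reaction energy of the ethyl member, -13.4 kcal/mol as that of the 3-furyl member: the ethyl member is lower in reaction energy by 2.3 kcal/mol. The ethyl member has a reaction energy of -7.8 kcal/mol at B3LYP-D3(BJ)/def2-TZVP, the 3-furyl member one of -5.2 kcal/mol; the ethyl member's reaction energy is the lower of the two, by 2.6 kcal/mol. The 3-furyl member's reaction energy less the ethyl member's equals the energy of an exchange on paper, in which the 3-furyl member's reaction runs forwards and the ethyl member's backwards. From B3LYP-D3(BJ)/def2-SVP to B3LYP-D3(BJ)/def2-TZVP, +7.9 kcal/mol is the shift of the ethyl member's reaction energy and +8.2 kcal/mol that of the 3-furyl member's; the difference was +2.3 kcal/mol and becomes +2.6 kcal/mol: a change of 0.3 kcal/mol. From 1,358 reactions of this class 1,499 pairs were formed and counted: a pair's difference changes by a median of 0.5 kcal/mol, against 7.2 kcal/mol for a reaction energy alone, both as sizes; in eight pairs out of ten the change is 1.1 kcal/mol or less; a lower member is named at B3LYP-D3(BJ)/def2-SVP in 1,075 pairs; at B3LYP-D3(BJ)/def2-TZVP that member stays lower in 990, gives way in 3, and the call is too close in 82; the pairs counted for the class include this pair. If a further pair from the class is to be judged, take the difference as it stands at B3LYP-D3(BJ)/def2-SVP and use that value at B3LYP-D3(BJ)/def2-TZVP: eight pairs out of ten stay within 1.1 kcal/mol; the ranking is kept in 990 of 1,075 ranked pairs; a difference changes by 0.5 kcal/mol in the median, a reaction energy on its own shifts by 7.2 kcal/mol: at least twice as much; the 1.1 kcal/mol reflects how the differences scatter, not how accurate either level is. In this pair the difference changes by 0.3 kcal/mol, within the rule's 1.1 kcal/mol; and the ethyl member keeps the lower reaction energy from B3LYP-D3(BJ)/def2-SVP to B3LYP-D3(BJ)/def2-TZVP.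

How often such an estimate holds was counted on some computed cases of the class; for further cases it may hold less often.

B3LYP-D3(BJ)/def2-TZVP puts the reaction energies too high: on the same geometries ωB97M-V/def2-TZVP gives -16.8 kcal/mol for the ethyl member and -15.4 kcal/mol for the 3-furyl member.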